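A: The bonds to make and break can be read off `C[C:6](C)(C#N)[C:7](=[O:9])[N-:3][Cl:4]>>C[C:6](C)(C#N)[N:3]=[C:7]=[O:9].[Cl-:4]`: C6-N3 forms, C6-C7 breaks and N3-Cl4 breaks.

B: And the atoms around them?

A: C6 bears two methyl groups and the cyano group, and it moves from C7 to N3 with all three. N3 carries the negative charge and Cl4, and Cl4 ends as a free ion. C7-N3 rises to a double bond. As drawn, from left to right, this step is a Hofmann rearrangement of an N-haloamide anion to an isocyanate and a halide ion.

B: How high is the saddle point between those two ends? And is there one number for it, or does the number shift with the kind of energy and with the level?

A: Take the reference point first: the setting, unless another is named: electronic energy, ωB97M-V/def2-TZVP//B3LYP-D3(BJ)/ma-def2-SVP (with p functions on hydrogen), a conductor-like polarizable continuum model of water, with a barrier measured from the reactant at its lowest located minimum; the geometries were optimised in that medium too. On that footing the climb is a 27.2 kcal/mol barrier at ωB97M-V/def2-TZVP//B3LYP-D3(BJ)/ma-def2-SVP (with p functions on hydrogen) in a conductor-like polarizable continuum model of water, in electronic energy, above the reactant at its lowest located minimum.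

B: That is the bare electronic energy. Now add the zero-point energy.

A: The climb then stands at a 25.2 kcal/mol barrier at ωB97M-V/def2-TZVP//B3LYP-D3(BJ)/ma-def2-SVP (with p functions on hydrogen) in a conductor-like polarizable continuum model of water, in electronic energy with zero-point energy, above the reactant at its lowest located minimum.

B: And with thermal terms, as enthalpy? What is that quantity, exactly?

A: The enthalpy of activation is the difference in enthalpy between the transition state and the reactant. The calculation places it at a 25.6 kcal/mol barrier at ωB97M-V/def2-TZVP//B3LYP-D3(BJ)/ma-def2-SVP (with p functions on hydrogen) in a conductor-like polarizable continuum model of water, in enthalpy, above the reactant at its lowest located minimum.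

B: Next comes free energy, first with every mode harmonic.

A: Here the saddle point has a 24.5 kcal/mol barrier at ωB97M-V/def2-TZVP//B3LYP-D3(BJ)/ma-def2-SVP (with p functions on hydrogen) in a conductor-like polarizable continuum model of water, in free energy (harmonic, 1 atm), above the reactant at its lowest located minimum.

B: What does the treatment of the low modes do?

A: Treated after Grimme, they give a 24.6 kcal/mol barrier at ωB97M-V/def2-TZVP//B3LYP-D3(BJ)/ma-def2-SVP (with p functions on hydrogen) in a conductor-like polarizable continuum model of water, in free energy (low modes after Grimme, 1 atm), above the reactant at its lowest located minimum.

B: And the standard state? Take the molar one.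

A: Harmonic modes then give a 24.5 kcal/mol barrier at ωB97M-V/def2-TZVP//B3LYP-D3(BJ)/ma-def2-SVP (with p functions on hydrogen) in a conductor-like polarizable continuum model of water, in free energy (harmonic, 1 M), above the reactant at its lowest located minimum. The low modes after Grimme give a 24.6 kcal/mol barrier at ωB97M-V/def2-TZVP//B3LYP-D3(BJ)/ma-def2-SVP (with p functions on hydrogen) in a conductor-like polarizable continuum model of water, in free energy (low modes after Grimme, 1 M), above the reactant at its lowest located minimum.

B: Up to here the electronic part came from one level. What do other levels give on the same structures?

A: On the geometries optimised at B3LYP-D3(BJ)/ma-def2-SVP (with p functions on hydrogen), the saddle point's and those of the minima on both sides, the barrier in electronic energy above the reactant at its lowest located minimum in a conductor-like polarizable continuum model of water comes to 18.0 kcal/mol at B3LYP-D3(BJ)/ma-def2-SVP (with p functions on hydrogen), 19.2 kcal/mol at B3LYP-D3(BJ)/def2-TZVP, 23.9 kcal/mol at PBE0-D3(BJ)/def2-TZVP, 26.1 kcal/mol at ωB97X-D/def2-TZVP and 27.2 kcal/mol at ωB97M-V/def2-TZVP.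

B: Where does the step lead?

A: The step shows a -33.3 kcal/mol reaction energy at ωB97M-V/def2-TZVP//B3LYP-D3(BJ)/ma-def2-SVP (with p functions on hydrogen) in a conductor-like polarizable continuum model of water, in electronic energy, between the minima at the two ends of the path. The path has a -40.2 kcal/mol reaction energy at B3LYP-D3(BJ)/ma-def2-SVP (with p functions on hydrogen) in a conductor-like polarizable continuum model of water, in electronic energy, between the minima at the two ends of the path.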